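What did the forecaster have to go on? Only the drawn structures, the list of bonds that change, the level of theory and the medium. No energy, no distance and no bond order of the calculation lay before it.

What do the structures show? The reactant is `[H]/N=[C:1]1\C[CH:7]=[C:2](O)C[C:8]1=C`, a ring of six carbon atoms. C1 bears an exocyclic imine, C8 an exocyclic methylene group, and C2 a hydroxyl group. The product is `[H]/N=[C:1]1\C[CH:7]1[C:2]1(O)C[C:8]1=C`, which holds two rings of three carbon atoms each. Between the two drawings C1-C8 breaks, while C2-C8 forms and C1-C7 forms. C2-C7 drops to a single bond and is the link between the two small rings of the product. The four reacting atoms C1, C7, C2 and C8 make up a ring at the saddle point.

How high did the forecaster think the barrier would be? The forecaster reasoned that two three-membered rings with exocyclic double bonds should cost a great deal of energy. It reasoned that the hydroxyl group and the imine would do little to pay for this. The step was therefore expected to be strongly uphill, and the barrier was expected to lie above that rise and above usual pericyclic values.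

Where did it place the transition state? The forecaster argued that a step so strongly uphill should have a late saddle point, close to the product in its look. The two new bonds were expected to be advanced yet still longer than ordinary bonds of a three-membered ring.

Which of the new bonds did it think would be the shorter? The forecaster expected C1-C7 to be somewhat shorter than C2-C8. It reasoned that the imine on C1 would help that carbon to accept bonding, and that C2 with its hydroxyl group would bond somewhat later.

What does the geometry of the saddle point look like? The calculation gives C2-C8 at 1.87 Å and C1-C7 at 1.59 Å and C1-C8 at 2.06 Å at the transition state.

How far has each bond changed there? A word on the measure: the bond orders are of Wiberg's kind, in the IAO basis and the charges are IAO charges, at B3LYP-D3(BJ)/def2-SVP on the data set's geometries. On the two new bonds, C2-C8 stands at 43% of its change in bond order at the transition state, and C1-C7 stands at 77% of its change in bond order. For the breaking bond, C1-C8 stands at 63% of its change in bond order. On the two new bonds set side by side: C1-C7 is further along than C2-C8 at the transition state. Over all of them, the three forming and breaking bonds have made 61% of their change in bond order on average at the transition state.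

What convention do the energies keep? Throughout, unless something else is named, an energy here is an electronic energy at B3LYP-D3/TZVP in the gas phase, and a barrier is counted from the reactant as the data set optimised it on its own. The energies are the RGD1 data set's own, at B3LYP-D3/TZVP; the set assigned the saddle point to this reaction with a trained classifier and reports no path followed from it at a DFT level; bond orders and charges are ours, at B3LYP-D3(BJ)/def2-SVP on the data set's geometries.

How high is the barrier? The calculation gives a barrier of 111.4 kcal/mol in electronic energy at B3LYP-D3/TZVP in the gas phase (above the reactant as the data set optimised it on its own).

What does the product cost? The calculation gives a reaction energy of 60.6 kcal/mol in electronic energy at B3LYP-D3/TZVP in the gas phase (between the molecules of the two sides, each as the data set optimised it on its own). For the way back it gives a reverse barrier of 50.8 kcal/mol in electronic energy at B3LYP-D3/TZVP in the gas phase (above the product as the data set optimised it on its own).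

What became of the guesses? On the barrier: the blind forecast of 72.0 kcal/mol for the barrier in electronic energy at B3LYP-D3/TZVP in the gas phase (above the reactant as the data set optimised it on its own) came out 39.4 kcal/mol too low. On the position of the saddle point: the blind forecast that the transition state would be late holds: the saddle point is late. On the bond to C8: the blind forecast of 2.05 Å for C2-C8 at the transition state came out 0.18 Å too long. On the bond to C1: the forecast of 1.95 Å for C1-C7 came out 0.36 Å too long.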